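At the reactant end of the path two separate molecules stand side by side, and every bond is still as drawn. One is `C[C:5]#[N+:2][O-:9]`, a chain in which a methyl group sits on C5, C5 is triply bonded to N2, and N2 carries a formal positive charge next to the formally negative O9. The other is `CO/[CH:4]=[CH:6]/C#N`, an alkene whose C4 bears a methoxy group and whose C6 bears a cyano group. The product is `CO[C@H:4]1[C:5](C)=[N:2][O:9][C@@H:6]1C#N`, a ring of five atoms made up of C4, C5, N2, O9 and C6.

Comparing the drawings gives the list of changes. Two bonds form: C5-C4 is a new bond between carbon atoms, and O9-C6 is a new bond between oxygen and carbon. The C5-N2 triple bond is drawn as a double bond in the product, and C4-C6 drops to a single bond. The reacting atoms form a ring of five at the transition state.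

The drawings leave several matters open. Do the two new bonds change as a pair or one after the other? Where on the path does the transition state lie? How high is the barrier?

Two conventions are needed for the discussion: by bond order is meant the Wiberg bond order in the IAO basis, and unless something else is named, an energy here is an electronic energy at B3LYP-D3(BJ)/def2-SVP in the gas phase, and a barrier is counted from the complex of the two partners.

The place to look on the way to the top is the pair of contacts between the two molecules, carbon to carbon at one end of the chain and oxygen to carbon at the other. In the calculation, at 25% of the stretch of the path in which the bonds change the electronic energy at B3LYP-D3(BJ)/def2-SVP in the gas phase is 23.5 kcal/mol above the complex of the two partners, with C5-C4 at 2.17 Å (bond order 0.25), O9-C6 at 2.39 Å (0.14).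

The location of the saddle point comes next, and here the transition state lies at 35% of the stretch of the path in which the bonds change. The computed path shows a barrier of 25.0 kcal/mol in electronic energy above the complex of the two partners at B3LYP-D3(BJ)/def2-SVP in the gas phase. A single-point energy on the same geometries yields a barrier of 27.9 kcal/mol in electronic energy above the complex of the two partners at ωB97M-V/def2-TZVP//B3LYP-D3(BJ)/def2-SVP in the gas phase.

Beyond the top, the same two contacts remain the thing to watch, now with the question of how each stands when the ring is all but closed. Close to the product end, at 97% of the stretch of the path in which the bonds change the electronic energy at B3LYP-D3(BJ)/def2-SVP in the gas phase is 8.9 kcal/mol below the complex of the two partners, with C5-C4 at 1.54 Å (bond order 0.93), O9-C6 at 1.63 Å (0.82).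

What remains is the question of sequence between the two new bonds. For each of them the calculation locates the place where its change is midway: C5-C4 reaches half of its change at 40% of the stretch of the path in which the bonds change, and O9-C6 reaches half of its change at 59% of that stretch. On the sequence itself, along the path C5-C4 changes before O9-C6.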